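In the reaction as drawn, `CC(=O)c1cccc[c:4]1[O:5]/[C:8](C)=[N:1]/C>>CC(=O)c1cccc[c:4]1[N:1](C)[C:8](C)=[O:5]`, a methyl group sits on N1, a methyl group sits on C8, and an acetyl group sits on the ring carbon next to C4. The step drawn here, read from left to right, is a Chapman rearrangement. The reactant is an aryl imidate: C4, a carbon of a six-membered benzene ring, is singly bonded to O5, O5 is singly bonded to C8, and C8 is doubly bonded to N1. In this molecule O5 stands between two carbons, and N1 has two neighbours, C8 and its methyl carbon. The product is an amide: N1 has three neighbours, namely C4, C8 and its methyl carbon, and O5 is a carbonyl oxygen with C8 as its only neighbour. On the product side C4-N1 is a new bond, and C4-O5 is gone. In the same step O5-C8 rises to a double bond, and C8-N1 drops to a single bond. The two molecules are isomers, and the drawing has one molecule on each side of the arrow, with no second partner. By reaction energy is meant the difference between the reactant and the product, each at its lowest located minimum; the geometries come from B3LYP-D3(BJ)/def2-SVP and stay the same at both levels; the energies are electronic, in the gas phase. This step's reaction energy is -18.1 kcal/mol at M06-2X/def2-TZVP and -18.8 kcal/mol at ωB97M-V/def2-TZVP; the shift is -0.7 kcal/mol. Among the 151 steps counted for this class, the median shift is -1.2 kcal/mol, with eight of ten between -1.7 kcal/mol and -0.7 kcal/mol; this step, one of those counted, lies at the upper end of that span. For a further step of this class, its reaction energy at M06-2X/def2-TZVP less 1.2 kcal/mol stands for the one at ωB97M-V/def2-TZVP; 0.5 kcal/mol is the margin (how far that span reaches from its median); the margin tells how well the one level can stand in for the other in this class, not how accurate either is. For this step the rule yields -18.1 kcal/mol less 1.2 kcal/mol, that is -19.3 kcal/mol; the value computed at ωB97M-V/def2-TZVP is -18.8 kcal/mol; the difference, 0.5 kcal/mol, is inside the margin.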